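`CC1N[C:3](C)([CH3:2])[NH:9][C:4]1=O`

How high is the barrier of this step at two levels of theory, how far apart do the two values lie, and what does its class allow for a next step? C3 carries two methyl groups, C2 being one of them, and stands between the two ring nitrogens of the reactant `CC1N[C:3](C)([CH3:2])[NH:9][C:4]1=O`; one of these nitrogens, N9, bears a hydrogen and is joined to the carbonyl carbon C4. The step leads to `[H]/[N:9]=[C:3](\C)NC(C)[C:4](=O)[CH3:2]`. The steps of one class all share one pattern of changing bonds between the same elements; in this step a carbon-carbon bond forms, a carbon-carbon bond breaks, a carbon-nitrogen bond breaks and a carbon-nitrogen single bond becomes a double bond; the members are steps that start from one molecule, taken from two public data sets and computed anew. Of a structure only the changing bonds, and which of them have an atom in common, decide on membership; 10 non-hydrogen atoms is the largest member's size. The reactant is a cyclic amide with a five-membered ring, and the ring carbon beside C4 bears a methyl group and a hydrogen. The methyl group C2 leaves C3 as C3-C2 breaks and becomes attached to C4 as C2-C4 forms. N9-C4 breaks in the same step, which opens the ring, and C3-N9 rises to a double bond. At the saddle point C2, C3, N9 and C4 make up a ring of four atoms. The product is an open-chain amidine: C3 now bears its remaining methyl group, the doubly bonded N9 and the other nitrogen, while C4 is a ketone carbon bearing C2. Electronic energies in the gas phase, barriers from the minimum at the reactant end of the path; both levels on geometries from B3LYP-D3(BJ)/def2-SVP. Between M06-2X/def2-TZVP and ωB97M-V/def2-TZVP this step's barrier moves by -0.8 kcal/mol: from 84.9 kcal/mol to 84.1 kcal/mol. Among the 162 steps of its class computed alike the median move is -0.3 kcal/mol; between -1.4 kcal/mol and +1.0 kcal/mol lie eight of ten: this step lies inside that span. In the median the class hardly moves, by -0.3 kcal/mol: what matters is the allowance; take the barrier at M06-2X/def2-TZVP of a next step computed alike and add the median of its class; the barrier at ωB97M-V/def2-TZVP should lie within 1.3 kcal/mol of that: it held in eight of ten or more of these steps. If nothing is added, this step's barrier at M06-2X/def2-TZVP is 0.8 kcal/mol off the one at ωB97M-V/def2-TZVP; once the median is added the distance is 0.5 kcal/mol (the sum: 84.6 kcal/mol): within the allowance. The 162 steps counted include this step.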